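A: The forecaster saw the drawn structures, the list of bonds that change, the level and the medium. It saw no number of the calculation. The reactant is `O=[CH:5][C@@H:6]1C[C@@H]1O`, a cyclopropane ring that bears a formyl group on C6 and a hydroxyl group on a neighbouring ring carbon.

B: And the product side?

A: Dihydrogen, `[H][H]`, and the ketene `O=[C:5]=[C:6]1C[C@@H]1O`. Between the pictures C6-H6 breaks, C5-H5 breaks, and H6-H5 forms. The four reacting atoms, two carbons and two hydrogens, make a ring of four at the saddle point.

B: What did the forecaster make of that ring?

A: The forecaster reasoned that two strong bonds to hydrogen would have to be given up before the new bonds could repay them. It thought that a four-membered arrangement would align the orbitals poorly, so a costly step was expected. The forecaster argued that turning C6 into a trigonal carbon on the small ring would add a penalty, and it held that the saddle point would inherit part of it. The hydroxyl group was expected to count for little. The barrier should therefore sit somewhat above that of an acyclic aldehyde.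

B: And the look of the saddle point?

A: The forecaster judged the step to cost energy overall, so it expected a late transition state. Both bonds from carbon to hydrogen should be stretched there. The forecaster expected the stretch of C6-H6 to exceed that of C5-H5, because it pictured the formyl hydrogen as having the shorter distance to its partner.

B: Geometry, then. What do the reactant bonds look like?

A: The calculation gives a C6-H6 distance of 1.08 Å in the reactant as the data set optimised it and a C5-H5 distance of 1.11 Å. At the saddle point it gives H6-H5 at 1.00 Å and C6-H6 at 1.59 Å and C5-H5 at 1.36 Å at the transition state.

B: How do the two breaking bonds compare there?

A: In length, C5-H5 at the transition state, 1.36 Å, is shorter than C6-H6, 1.59 Å.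

B: Lengths are one gauge. What about bond orders?

A: A word on definitions: the bond orders are of Wiberg's kind, in the IAO basis and the charges are IAO charges, at B3LYP-D3(BJ)/def2-SVP on the data set's geometries. On how far each bond has come: C6-H6 has made 72% of its change in bond order at the transition state, and C5-H5 has made 49% of its change in bond order. For the new bond, H6-H5 has made 32% of its change in bond order. Over all three, the three forming and breaking bonds have made 51% of their change in bond order on average.

B: Now the energies. By which convention?

A: Here energies are given in electronic energy at ωB97X-D3/def2-TZVP in the gas phase, unless something else is named, and a barrier is counted from the reactant as the data set optimised it. The energies at ωB97X-D3/def2-TZVP are those of the data set of Grambow, Pattanaik and Green; the set checked that the motion of the imaginary mode fits the bonds that change and reports no path followed down from the saddle point; bond orders, charges and any energy named at B3LYP-D3(BJ)/def2-SVP are ours, on the data set's geometries. The calculation gives a 96.9 kcal/mol barrier in electronic energy at ωB97X-D3/def2-TZVP in the gas phase (above the reactant as the data set optimised it).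

B: And between the two sides?

A: The calculation gives a reaction energy of 45.3 kcal/mol in electronic energy at ωB97X-D3/def2-TZVP in the gas phase (between the two sides as the data set optimised them). For the way back it gives a reverse barrier of 51.7 kcal/mol in electronic energy at ωB97X-D3/def2-TZVP in the gas phase (above the products as the data set optimised them together, as one complex).

B: Then the guesses, one at a time. The barrier?

A: On the height, the blind forecast of 89.0 kcal/mol for the barrier in electronic energy at ωB97X-D3/def2-TZVP in the gas phase (above the reactant as the data set optimised it) came out 7.9 kcal/mol too low.

B: The position of the saddle point?

A: On that, the blind forecast that the transition state would be late does not hold: the transition state is central.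

B: The bond on the ring carbon?

A: There the blind forecast of 1.62 Å for C6-H6 at the transition state came out 0.03 Å too long, which counts as a hit.

B: And the formyl one?

A: There the forecast of 1.45 Å for C5-H5 came out 0.09 Å too long, which counts as a hit.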